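In `C[N:7]=[N+:5]=[N-:6]` three nitrogen atoms stand in a row: N7 carries a methyl group, N5 in the middle bears the formal positive charge, and the terminal N6 bears the formal negative charge. In `CC(=O)O[CH:8]=[C:3](C)C` the carbon-carbon double bond joins two differently substituted ends. C8 carries one hydrogen and the oxygen of the acetate group, while C3 carries two methyl groups. The product `CC(=O)O[C@H:8]1[N:6]=[N:5][N:7](C)[C:3]1(C)C` shows how the two molecules are joined. N7-C3 forms and N6-C8 forms, so two new bonds link the ends of the nitrogen chain to the two alkene carbons. C3-C8 drops to a single bond, and N7-N5 drops to a single bond as well. The formal charges on N5 and N6 are gone in the product as drawn, and C8 is now a stereocentre. At the saddle point the reacting atoms N7, N5, N6, C8 and C3 form a ring of five atoms.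

The saddle point and the minima on both sides were optimised at B3LYP-D3(BJ)/def2-SVP; every other level enters as a single point on those geometries. How high is the barrier at the geometry's own level, and what does each of the other levels give for it? A convention is needed for the energies: what follows is electronic energy at B3LYP-D3(BJ)/def2-SVP in the gas phase wherever nothing else is named, with each barrier counted from the separated molecules. For this cycloaddition, with the saddle point and the minima on both sides kept as optimised at B3LYP-D3(BJ)/def2-SVP, the barrier in electronic energy above the separated molecules in the gas phase comes to 16.3 kcal/mol at B3LYP-D3(BJ)/def2-SVP, 15.8 kcal/mol at B3LYP-D3(BJ)/6-31G(d), 21.2 kcal/mol at M06-2X/6-311+G(d,p), 16.6 kcal/mol at PBE0-D3(BJ)/def2-SVP, 20.2 kcal/mol at PBE0-D3(BJ)/def2-TZVP and 22.3 kcal/mol at ωB97M-V/def2-TZVP.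

What does each level give for the reaction energy? The optimisation level yields a -28.1 kcal/mol reaction energy in electronic energy between the separate, relaxed molecules of the two sides at B3LYP-D3(BJ)/def2-SVP in the gas phase. With the other basis set the result is a -29.3 kcal/mol reaction energy in electronic energy between the separate, relaxed molecules of the two sides at B3LYP-D3(BJ)/6-31G(d)//B3LYP-D3(BJ)/def2-SVP in the gas phase. Next comes a -32.9 kcal/mol reaction energy in electronic energy between the separate, relaxed molecules of the two sides at M06-2X/6-311+G(d,p)//B3LYP-D3(BJ)/def2-SVP in the gas phase. The calculation then finds a -35.3 kcal/mol reaction energy in electronic energy between the separate, relaxed molecules of the two sides at PBE0-D3(BJ)/def2-SVP//B3LYP-D3(BJ)/def2-SVP in the gas phase, and beside it stands a -30.2 kcal/mol reaction energy in electronic energy between the separate, relaxed molecules of the two sides at PBE0-D3(BJ)/def2-TZVP//B3LYP-D3(BJ)/def2-SVP in the gas phase. The remaining single points return a -32.4 kcal/mol reaction energy in electronic energy between the separate, relaxed molecules of the two sides at ωB97M-V/def2-TZVP//B3LYP-D3(BJ)/def2-SVP in the gas phase.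

How does each barrier stand against that of the geometry's own level? Taken in the same order of levels, in electronic energy in the gas phase, the change from B3LYP-D3(BJ)/def2-SVP to B3LYP-D3(BJ)/6-31G(d)//B3LYP-D3(BJ)/def2-SVP moves the barrier, counted from the separated molecules, by 0.5 kcal/mol, which counts as about the same. In electronic energy in the gas phase, the change from B3LYP-D3(BJ)/def2-SVP to M06-2X/6-311+G(d,p)//B3LYP-D3(BJ)/def2-SVP raises the barrier, counted from the separated molecules, by 4.9 kcal/mol. In electronic energy in the gas phase, the change from B3LYP-D3(BJ)/def2-SVP to PBE0-D3(BJ)/def2-SVP//B3LYP-D3(BJ)/def2-SVP moves the barrier, counted from the separated molecules, by 0.3 kcal/mol, which counts as about the same. In electronic energy in the gas phase, the change from B3LYP-D3(BJ)/def2-SVP to PBE0-D3(BJ)/def2-TZVP//B3LYP-D3(BJ)/def2-SVP raises the barrier, counted from the separated molecules, by 3.9 kcal/mol. In electronic energy in the gas phase, the change from B3LYP-D3(BJ)/def2-SVP to ωB97M-V/def2-TZVP//B3LYP-D3(BJ)/def2-SVP raises the barrier, counted from the separated molecules, by 6.0 kcal/mol.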